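`[CH:3]#[N+:2][CH2-:8].c1cc([C:6]#[CH:1])co1>>c1cc([C:6]2=[CH:1][CH2:8][N:2]=[CH:3]2)co1`

`c1ccc([C:3]#[N+:2][CH2-:8])cc1.c1cc([C:6]#[CH:1])co1>>c1ccc([C:3]2=[N:2][CH2:8][CH:1]=[C:6]2c2ccoc2)cc1`

Each of the two reactions drawn here, read from left to right, is a 1,3-dipolar cycloaddition of a nitrile ylide to an alkyne.

The single change between the two structures lies at C3 of the nitrile ylide: in the hydrogen member C3 bears a hydrogen atom, and in the phenyl member it bears a phenyl group. The ylide is a chain of three heavy atoms, C3, N2 and C8, drawn with a triple bond from C3 to N2, a positive formal charge on N2 and a negative formal charge on the methylene carbon C8. The alkyne is the same molecule in both members: C1 is its terminal carbon and carries a hydrogen atom, and C6 is joined to a carbon of a furan ring that is not adjacent to the ring oxygen. In both members two bonds form, C3-C6 and C8-C1, and no bond is drawn as breaking. The C6-C1 triple bond is drawn as a double bond in the product, and the carbon-nitrogen triple bond of the ylide is also drawn as a double bond there. The changed group sits directly on a reacting atom: C3 gains a bond to C6. Each product is a five-membered ring of four carbon atoms and one nitrogen atom. Its atoms run C3, N2, C8, C1, C6, and C8 is a methylene group of the ring. The furan ring remains on C6, and the phenyl member's product carries its phenyl group on the neighbouring ring atom C3, where the hydrogen member's product carries a hydrogen atom.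

The geometries come from B3LYP-D3(BJ)/def2-SVP for both levels; all barriers here are electronic energies in the gas phase; two barriers that lie 1.0 kcal/mol or less apart count as too close to call; either member's barrier starts from the separated molecules.

The hydrogen member's barrier stands at 7.4 kcal/mol and the phenyl member's at 4.6 kcal/mol at B3LYP-D3(BJ)/def2-SVP: the two lie 2.8 kcal/mol apart, and the phenyl member has the lower barrier.

For the hydrogen member the barrier at B3LYP-D3(BJ)/def2-TZVP is 8.8 kcal/mol, for the phenyl member it is 6.1 kcal/mol: the two lie 2.7 kcal/mol apart, and the phenyl member has the lower barrier.

Going from B3LYP-D3(BJ)/def2-SVP to B3LYP-D3(BJ)/def2-TZVP, the barrier of the hydrogen member moves by +1.4 kcal/mol, that of the phenyl member by +1.5 kcal/mol; with its sign, as the phenyl member's barrier less the hydrogen member's, the gap reads -2.8 kcal/mol and then -2.7 kcal/mol: a move of 0.1 kcal/mol.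

Among 136 counted pairs that 153 reactions of the class form, the sizes of the moves have these medians: 1.6 kcal/mol for a barrier, 0.3 kcal/mol for a gap; for eight of ten gaps the move is 0.6 kcal/mol or less; the order that is called at B3LYP-D3(BJ)/def2-SVP, in 99 pairs, stands at B3LYP-D3(BJ)/def2-TZVP in 87, is turned round in none and is too close to call in 12; this pair is one of those counted.

As for a further pair of this class, the gap at B3LYP-D3(BJ)/def2-SVP stands for the gap at B3LYP-D3(BJ)/def2-TZVP, give or take 0.6 kcal/mol in eight cases of ten; the barriers themselves move at least twice as far: 1.6 kcal/mol in the median against 0.3 kcal/mol; none of these numbers says how accurate either level is.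

For this pair the gap's move is 0.1 kcal/mol: within the 0.6 kcal/mol that covers eight cases of ten; the pair's order holds: the phenyl member has the lower barrier at B3LYP-D3(BJ)/def2-SVP and at B3LYP-D3(BJ)/def2-TZVP.

How often such an estimate holds was counted on some computed cases of the class; for further cases it may hold less often.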